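How high is the barrier for this step, `c1cc(ccc1F)-c1ncc(cc1)OC[C@@H]1Oc2nc([N+]([O-])=O)cn2[CH2:1]1.c12ccccc1C(=O)[N:7](C2=O)[O:3]>>O=[N+]([O-])c1nc2n(c1)[CH:1][C@H](COc1ccc(nc1)-c1ccc(F)cc1)O2.O=C1[N:7]([OH:3])C(c2ccccc21)=O`, and how long are the two bonds around H1 at the transition state?

Start with a first thought: the forecaster reasoned that the electrophilic oxyl radical would pull H1 from the ring methylene C1 through O3. The forecaster was given the drawings, the changing bonds, the method and what was asked, and no number.

The drawing shows a hydrogen atom transfer to the phthalimide N-oxyl radical.

In the drawing, C1 carries H1 and is bonded to a nitrogen of the imidazole ring and to the stereogenic carbon with the aryloxymethyl arm, while O3 sits on N7 of the phthalimide oxyl. C1-H1 breaks and H1-O3 forms.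

Now for the height of the barrier. The forecaster argued that the lone pair on the ring nitrogen should give a radical at C1 only modest help, because the ring would hold that pair and the nitro group would drain it further. It reasoned that the polar match should work against the transfer, since an electrophilic oxyl would be attacking an electron-poor carbon-hydrogen bond. The forecaster concluded that these points should raise the barrier.

For the bonds, the forecaster expected a step that costs energy, so the transition state should be slightly late. It pictured C1-H1 as clearly stretched and H1-O3 as fairly short at that point.

Let us turn to the calculation. For what comes next, counting starts at the complex of the two partners, in gas-phase electronic energy. The origin of both energies and geometries is OrbMol v2, which is a neural network potential. The potential mimics ωB97M-V/def2-TZVPD. Each electronic energy carries a correction from a small network taught on like steps at the potential's target DFT level.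

The transfer of H1 has an activation barrier of 28.9 kcal/mol, and the blind forecast of 18.0 kcal/mol for the barrier was 10.9 kcal/mol too low. Next comes an energy change of 12.1 kcal/mol between the minima at either end, where the products lie together as one complex. The barrier is counted from one conformer and arrangement of the partners, and a lower one may exist.

Now the geometry. The neighbouring bond appears as N7-O3 at 1.25 Å at the reactant end of the path, N7-O3 at 1.32 Å in the transition structure and N7-O3 at 1.37 Å at the path's end.

On the carbon side, the optimised structures show C1-H1 of length 1.09 Å at the reactant end and C1-H1 at 1.39 Å in the transition state. The guess of 1.32 Å for C1-H1 was 0.07 Å too short.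

On the oxygen side, they show H1-O3 at 0.97 Å at the product end of the path and H1-O3 at 1.16 Å at the saddle point. The forecast of 1.19 Å for H1-O3 ended up 0.03 Å too long. Zero-point energy is left out of the electronic energies, while a hydrogen moves in this step.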